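In `[BH3-:9][NH3+:7].COC[C:5](C(F)F)=[O:1]>>[BH2:9][NH2:7].COC[C@@H:5](C(F)F)[OH:1]`, B9-H9 and H7-N7 have to break, and H9-C5 and H7-O1 have to form: H9 passes from boron to carbon, and H7 passes from nitrogen to oxygen. The molecule that gives up both hydrogens is ammonia borane, in which B9 and N7 are joined to each other and each carries three hydrogens, H9 among those on B9 and H7 among those on N7. The drawing places a formal negative charge on B9 and a formal positive charge on N7. The molecule that takes them up is a ketone, with C5 as its carbonyl carbon and O1 as its carbonyl oxygen. One neighbour of C5 is the carbon of a difluoromethyl group, which carries two fluorines. The other is the methylene of a methoxymethyl group, which carries the ether oxygen. C5-O1 drops to a single bond. The products are an alcohol, in which C5 now bears the former H9 and is drawn with one defined configuration and O1 now bears the former H7, and an aminoborane, in which B9 and N7 now bear two hydrogens each.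

The numbers of 41 reactions of our own computing, each, as drawn, a transfer of two hydrogens from an amine borane to a carbonyl group, stand together on a card (a summary in numbers, counted over reactions of one class) of this reaction's class; without exception they pair ammonia borane with an aldehyde whose formyl group stands on a saturated carbon, or a ketone, or an amine borane with formaldehyde, an aldehyde whose formyl group stands on a saturated carbon, or a ketone; each holds 8 to 11 non-hydrogen atoms in all. Energies are electronic energies at ωB97M-V/def2-TZVP//B3LYP-D3(BJ)/def2-SVP in the gas phase; a barrier counts from the separated molecules. With 3.4 kcal/mol as their median, eight of ten of the card's barriers fall between 1.3 kcal/mol and 7.8 kcal/mol. The card checks itself: one member is left out and estimated by the median of the rest, and so each in turn; the mean miss is 2.3 kcal/mol, and for 46% of the members the estimate comes within two kcal/mol. Made without this reaction, the estimate is 3.6 kcal/mol. Computed, this reaction's barrier comes to -0.4 kcal/mol. Counted from the separated molecules this barrier is negative: the two first bind to a complex, and the saddle point still lies below where they started. This reaction's barrier falls under the lower end of the span of eight of ten of the card's barriers. The estimate came out 4.0 kcal/mol too high, a miss larger than the card's mean error of 2.3 kcal/mol. At the saddle point, for H7-O1 the card's middle eight tenths run from 1.31 Å to 1.44 Å, the card's estimate is 1.38 Å, the calculated length 1.45 Å; for H9-C5 the card's middle eight tenths run from 1.37 Å to 1.42 Å, the card's estimate is 1.40 Å, the calculated length 1.41 Å; for H7-N7 the card's middle eight tenths run from 1.11 Å to 1.18 Å, the card's estimate is 1.14 Å, the calculated length 1.11 Å; for B9-H9 the card's middle eight tenths run from 1.35 Å to 1.38 Å, the card's estimate is 1.36 Å, the calculated length 1.36 Å.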